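`Cl[C:2]#[N+:9][N-:4]c1ccccc1.Fc1ccc([C:8]#[CH:6])cc1`

The bonds to make are C2-C8 and N4-C6, and the reaction as drawn, `Cl[C:2]#[N+:9][N-:4]c1ccccc1.Fc1ccc([C:8]#[CH:6])cc1>>Fc1ccc(-[c:8]2[c:2](Cl)[n:9][n:4](-c3ccccc3)[cH:6]2)cc1`, breaks none. On the left, C2 carries the chlorine and is triple-bonded to N9, N9 is joined to N4, and N4 bears the phenyl ring, with a formal positive charge on N9 and a formal negative charge on N4. The alkyne brings C8 and C6, and C8 carries a 4-fluorophenyl group. On the right stands a ring of five atoms: C8, C2, N9, N4 and C6.

Now change one thing. Take off the 4-fluorophenyl group and put a dimethoxyboryl group on C8, which gives the alkyne `[CH:6]#[C:8]B(OC)OC`, and leave the partner `Cl[C:2]#[N+:9][N-:4]c1ccccc1` as it is. The changed group sits directly on C8, one end of the new C2-C8 bond. C6, at the other end of the alkyne, keeps its hydrogen and takes the new N4-C6 bond.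

What does the swap do to the barrier? Here the level is ωB97M-V/def2-TZVP//B3LYP-D3(BJ)/def2-SVP in the gas phase, energies are told in electronic energy and a barrier is measured from the separated molecules, save where something else is named. In the calculation, from the 4-fluorophenyl member to the dimethoxyboryl member the barrier in electronic energy above the separated molecules at ωB97M-V/def2-TZVP//B3LYP-D3(BJ)/def2-SVP in the gas phase goes down by 3.0 kcal/mol, from 5.7 kcal/mol to 2.7 kcal/mol.

Next, a look at each transition state. The bond orders are of Wiberg's kind, in the IAO basis and the charges are IAO charges, at B3LYP-D3(BJ)/def2-SVP. How far has C2-C8 come, right at the carbon with the changed group, and how far has N4-C6 come? At the transition state of the 4-fluorophenyl member, C2-C8 and N4-C6 are about equally far along, and N4-C6 and C2-C8 are about equally far along at the transition state of the dimethoxyboryl member. Set side by side, the two members are about the same in the share of its change in bond order that C2-C8 has made, the share of its change in bond order that N4-C6 has made, the charge on C2 and the charge on N4, all at the transition state. On the position along the path, the transition state is early in both members.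

What about the two alkyne carbons? At the carbon carrying the group, the charge on C8 at the transition state of the 4-fluorophenyl member, -0.04 e, is more positive than that at the transition state of the dimethoxyboryl member, -0.16 e. At the far end of the alkyne, the charge on C6 at the transition state of the dimethoxyboryl member, -0.17 e, is more positive than that at the transition state of the 4-fluorophenyl member, -0.20 e.

Where does the step end once the ring is closed? For the finished ring, the reaction energy in electronic energy between the separate, relaxed molecules of the two sides at ωB97M-V/def2-TZVP//B3LYP-D3(BJ)/def2-SVP in the gas phase for the 4-fluorophenyl member, -115.8 kcal/mol, is lower than that for the dimethoxyboryl member, -113.6 kcal/mol. The calculation also holds a second reading of the barrier: the barrier in electronic energy above the separated molecules at B3LYP-D3(BJ)/def2-SVP in the gas phase for the 4-fluorophenyl member, 2.0 kcal/mol, is higher than that for the dimethoxyboryl member, -1.8 kcal/mol.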